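The bonds in question appear in the step itself: `c1c[nH]c(-c2nc([CH:4]=[O:2])c[nH]2)n1.[FeH2:6]<-1<-2(<-[P](C(C)C)(C(C)C)CC[NH:1]2CC[P:8]1(C(C)C)C(C)C)<-[C-]#[O+]>>[FeH+:6]<-1<-2(<-[NH:1](CC[P:8]1(C(C)C)C(C)C)CC[P]2(C(C)C)C(C)C)<-[C-]#[O+].c1c[nH]c(-c2nc([CH2:4][O-:2])c[nH]2)n1`. As the drawing has it, C4-H6a forms while Fe6-H6a breaks. What happens here is the shift of a hydride from a pincer complex of iron to a carbonyl group, as far as the ion pair. The travelling atom is H6a, which passes from the metal to C4, the aldehyde carbon, while O2 remains attached to that carbon and ends as an alkoxide oxygen. The neural network potential OrbMol v2 supplied both geometries and energies.

In the starting complex Fe6 holds carbon monoxide and an amine pincer with two diisopropylphosphino arms. Ethylene links join N1 to each phosphorus atom of the pincer, and N1 also carries H1. The metal holds H6b and H6a as hydrides, and H6b stays on Fe6 throughout the drawn step. The acceptor is an aldehyde on an imidazole ring, which is joined through carbon to a second imidazole ring, and each ring has a hydrogen on a nitrogen atom. After the step, C4 carries the former H6a, its original hydrogen, O2 and the ring carbon, while the iron fragment is a cation.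

The drawing leaves several matters open. Do the partners begin apart or in contact? At the start the two drawn molecules form a single complex. Does H6a part fully from the metal? At the end H6a still bridges to Fe6, though no bond is drawn. What becomes of H1 and the charged partners? At the end H1 is still on N1 and holds O2, and the two ions lie together as a pair. Which spin state applies? All three points were computed with paired spins, as a singlet.

How is H6a shared between its old and new partners? C4-H6a is 1.64 Å at the saddle, and Fe6-H6a is 1.65 Å in the transition state. What is O2 doing meanwhile? O2···H1 is 1.76 Å in the transition structure, and at the saddle point N1-H1 stands at 1.03 Å. O2-C4 is 1.25 Å at the saddle point. The remaining distances complete the picture around the metal: at the transition state Fe6-H6b is 1.53 Å, and Fe6-N1 is 2.07 Å at the saddle. At the transition state Fe6-P8 comes to 2.20 Å. No bond lengths are given for the start and the end, as too few were checked.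

What does the passage cost? OrbMol v2 imitates ωB97M-V/def2-TZVPD, and a small network taught at this level on like steps corrected the electronic energies. Zero-point energy is not part of the electronic energies, and a hydrogen moves in this step. The scale is gas-phase electronic energy, from the starting form. Passage over the saddle point takes a 4.0 kcal/mol barrier. Just one starting conformer and arrangement of the partners was followed. The end minus the start is -0.5 kcal/mol, too little to call one the lower. The earlier and later steps of the cycle were not calculated.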